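The chloro member: `O=C1CCC[CH:3]=[C:5]1Cl.FC(F)(F)[C:8](=[O:6])[O:7][OH:2]>>O=C1CCC[C@@H:3]2[C@@:5]1(Cl)[O:2]2.FC(F)(F)[C:8]([OH:6])=[O:7]`. The fluoro member: `O=C1CCC[CH:3]=[C:5]1F.FC(F)(F)[C:8](=[O:6])[O:7][OH:2]>>O=C1CCC[C@@H:3]2[C@@:5]1(F)[O:2]2.FC(F)(F)[C:8]([OH:6])=[O:7]`. One class holds both reactions shown: taken from left to right as drawn, either one is an epoxidation of an alkene by a peracid (the Prilezhaev reaction).

One group changes between the two structures: the chloro member has a chlorine atom on C5, the fluoro member a fluorine atom on C5. The left-hand side of each reaction holds two molecules. The first is a cyclic ketone whose ring has six members. In that ring C3 and C5 are joined by a double bond, and C5 is bonded to the carbonyl carbon. The second is the peracid: C8 bears a trifluoromethyl group, a double bond to O6 and a single bond to O7, and O7 is bonded to O2, which carries H2. The right-hand side also holds two molecules. The first is the epoxide, whose new ring has three members. In it O2 bridges C3 and C5. The second is the carboxylic acid, in which the former H2 stands on O6. Three bonds are new, C3-O2, C5-O2 and H2-O6, and two are gone, O2-H2 and O2-O7. C3-C5 drops to a single bond, C8-O6 drops to a single bond, and O7-C8 rises to a double bond. The changed group stands on C5, an atom whose bonds change: on the left-hand side a carbon of the double bond, on the right-hand side a carbon of the epoxide ring.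

The same structures, those optimised in the gas phase, are used in both media; a difference of 1.0 kcal/mol or less is too close to call; above that, the lower reaction energy is the more negative or less positive one; neither the kind of energy nor the level changes: each number is an electronic reaction energy at B3LYP-D3(BJ)/def2-SVP; both reaction energies are defined alike: the difference between the separate, relaxed molecules of the two sides, with the left-hand side subtracted. Taken in the gas phase, the reaction energy is -48.9 kcal/mol in the chloro member's case and -52.5 kcal/mol in the fluoro member's; the two differ by 3.6 kcal/mol, with the fluoro member the lower. In a conductor-like polarizable continuum model of acetonitrile, -51.3 kcal/mol is computed as the reaction energy of the chloro member, -55.3 kcal/mol as that of the fluoro member: a difference of 4.0 kcal/mol, and the fluoro member lies lower. The difference, the fluoro member's reaction energy less the chloro member's, is what a formal exchange would cost or give: the fluoro member's reaction forwards together with the chloro member's backwards. Between the gas phase and the conductor-like model of acetonitrile the shifts in reaction energy are -2.4 kcal/mol for the chloro member, -2.8 kcal/mol for the fluoro member; the difference was -3.6 kcal/mol and becomes -4.0 kcal/mol: a change of 0.4 kcal/mol. The count for this class covers 570 pairs built from 412 reactions: 0.3 kcal/mol is the median size of a difference's change, 2.7 kcal/mol that of a reaction energy's shift; in eight pairs out of ten the change is 0.8 kcal/mol or less; a lower member is named in the gas phase in 314 pairs; in the conductor-like model of acetonitrile that member stays lower in 288, gives way in none, and the call is too close in 26; that count includes this pair. If a further pair from the class is to be judged, take the difference in the conductor-like model of acetonitrile to be its value in the gas phase: within 0.8 kcal/mol of that value eight times out of ten; the ranking is kept in 288 of 314 ranked pairs; one reaction energy alone shifts by 2.7 kcal/mol in the median, at least double the 0.3 kcal/mol of a difference; the 0.8 kcal/mol reflects how the differences scatter, not how accurate the continuum model is. This pair's own difference changes by 0.4 kcal/mol between the two settings, within the rule's 0.8 kcal/mol; the fluoro member stays the lower member, in the gas phase and in the conductor-like model of acetonitrile.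

How often such an estimate holds was counted on some computed cases of the class; for further cases it may hold less often.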